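Question: for the step `C[CH:8]=[CH2:6].Fc1cc(F)cc([C:10](=[O:7])[O:9][OH:4])c1>>C[C@@H:8]1[CH2:6][O:4]1.Fc1cc(F)cc([C:10]([OH:7])=[O:9])c1`, how high is the barrier and what does the transition state look like?

The forecaster reasoned that the methyl group on C8 should make the transfer of O4 uneven. It reasoned that the oxygen should engage the terminal carbon C6 more closely, and that a developing positive charge would be better borne on the substituted carbon C8. The forecaster concluded that C8-O4 should be noticeably longer than C6-O4 at the transition state.

As drawn, from left to right, this step is an epoxidation of an alkene by a peracid (the Prilezhaev reaction).

Partner A is `[CH2:6]=[CH:8]C`, which bears C6 and C8, and partner B is `[O:7]=[C:10]([O:9][OH:4])c1cc(F)cc(F)c1`, which bears H4, O4, O7, O9 and C10. In the drawing, C6 is the methylene end of the double bond and C8 bears the methyl group. C10 stands on an aryl ring with two fluorines and carries O7 and O9, O9 is joined to O4, and O4 bears H4. Three bonds form and two break: C6-O4, C8-O4 and H4-O7 form, while O4-O9 and O4-H4 break. The drawn product `C[C@@H]1CO1` holds a three-membered ring, and the acid `O=C(O)c1cc(F)cc(F)c1` remains.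

The forecaster argued that the two fluorines should make the peroxy oxygen more electrophilic and the departing carboxylate a better leaving group. It expected a lowered barrier relative to an aryl peracid without them. The forecaster assumed that a barrier counted from the pre-reaction complex should carry an entropic penalty already largely paid there. The cleavage of O4-O9 was thought to be the costly part of the step. The forecaster pictured the new carbon-oxygen bonds as still quite long and the proton transfer as having barely begun at the saddle point, and it concluded that the transition state should be early.

Now the energies. Unless something else is named, barriers are counted from the complex of the two partners and given in free energy (harmonic, 1 atm), in the gas phase, at ωB97M-V/def2-TZVP//B3LYP-D3(BJ)/def2-SVP. For the cost of distortion at the saddle point, the electronic distortion energy of partner A at B3LYP-D3(BJ)/def2-SVP in the gas phase, 1.1 kcal/mol, is smaller than that of partner B, 26.0 kcal/mol. On the orbital side, the gap from the HOMO of partner B to the LUMO of partner A at B3LYP-D3(BJ)/def2-SVP, 8.0 eV, is larger than the gap from the HOMO of partner A to the LUMO of partner B at B3LYP-D3(BJ)/def2-SVP, 4.7 eV. For the whole step, the calculation arrives at a -54.7 kcal/mol reaction energy in free energy (harmonic, 1 atm) between the minima at the two ends of the path at ωB97M-V/def2-TZVP//B3LYP-D3(BJ)/def2-SVP in the gas phase. On the climb to the saddle point itself, the barrier in free energy (harmonic, 1 atm) above the complex of the two partners in the gas phase, always with the saddle point and the minima on both sides as optimised at B3LYP-D3(BJ)/def2-SVP, comes to 18.2 kcal/mol at B3LYP-D3(BJ)/def2-SVP, 30.5 kcal/mol at M06-2X/def2-TZVP, 21.1 kcal/mol at PBE0-D3(BJ)/def2-SVP, 25.9 kcal/mol at ωB97X-D/def2-TZVP and 26.3 kcal/mol at ωB97M-V/def2-TZVP. The blind forecast of 17.0 kcal/mol for the barrier in free energy (harmonic, 1 atm) above the complex of the two partners at ωB97M-V/def2-TZVP//B3LYP-D3(BJ)/def2-SVP in the gas phase came out 9.3 kcal/mol too low.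

The saddle point is a true one, with a single imaginary frequency of 429i cm-1, and the path runs in one stage. At the methylene end of the alkene, the optimised structure has a C6-O4 distance of 2.06 Å at the transition state. The forecast of 2.02 Å for C6-O4 came out 0.04 Å too short, which counts as a hit. The carbon that bears the methyl group comes next, with a C8-O4 distance of 2.12 Å. The forecast of 2.15 Å for C8-O4 came out 0.03 Å too long, which counts as a hit. The finished ring has a C6-O4 distance of 1.44 Å at the product end of the path and a C8-O4 distance of 1.44 Å.

On the peroxy side, the path starts with an O4-O9 distance of 1.42 Å at the reactant end of the path and passes through an O4-O9 distance of 1.82 Å at the transition state. The bond to the proton starts with an O4-H4 distance of 0.99 Å at the reactant end of the path and passes through an O4-H4 distance of 1.01 Å at the transition state, and the contact that will become the new acid group stands at an H4-O7 distance of 1.63 Å.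

How far has each bond come, and where has the charge gone? The bond orders are of Wiberg's kind, in the IAO basis and the charges are IAO charges, at B3LYP-D3(BJ)/def2-SVP. Between the two molecules, partner A has given up 0.33 e of charge at the transition state, and partner B has taken up 0.33 e of charge at the transition state. The peroxy side starts with a charge of -0.16 e on O9 at the reactant end of the path and reaches a charge of -0.34 e on O9 at the transition state. Bond by bond, O4-O9 stands at 46% of its change in bond order, and C6-O4 stands at 34% of its change in bond order. At the other alkene carbon, C8-O4 stands at 29% of its change in bond order, and at the transition state, C6-O4 and C8-O4 are about equally far along. For the proton, H4-O7 stands at 15% of its change in bond order at the transition state, and O4-H4 stands at 10% of its change in bond order. Across the whole reorganisation, the several forming and breaking bonds have made 27% of their change in bond order on average. The blind forecast that the transition state would be early holds: the saddle point is early.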